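Groups first, straight off the drawing: `c1cncc([C:2](=[O:9])[CH2:5][B:1]2OCCCO2)c1>>c1cncc([C:2]([O:9][B:1]2OCCCO2)=[CH2:5])c1`. On the left C2 is a ketone carbon: it carries O9 as its carbonyl oxygen, C5, and a pyridine ring bonded through the carbon one atom removed from the ring nitrogen. C5 is a methylene group, and it carries B1. B1 sits in a six-membered ring with two oxygens and three carbons, so on the left it is bonded to those two oxygens and to C5. On the right B1 is bonded to three oxygens, the third being O9, and C5 is a methylene end on C2. Reading the two sides against each other: B1-O9 forms, B1-C5 breaks, C5-C2 rises to a double bond and C2-O9 drops to a single bond, in the same step.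

The step drawn here, read from left to right, is a 1,3-shift of boron from carbon to oxygen in an alpha-boryl ketone.

Two things are open. How high is the saddle point between these minima? And how far do that number and the reaction energy differ from one level to the next?

The saddle point and the minima on both sides were optimised at B3LYP-D3(BJ)/def2-SVP in the gas phase; every other level below is a single point on those geometries. Unless something else is named, barriers are counted from the reactant at its lowest located minimum and given in electronic energy, in the gas phase, at B3LYP-D3(BJ)/def2-SVP. The step has a barrier of 28.5 kcal/mol in electronic energy above the reactant at its lowest located minimum at B3LYP-D3(BJ)/def2-SVP in the gas phase. From end to end, the calculation has a -9.8 kcal/mol reaction energy in electronic energy between the reactant and the product, each at its lowest located minimum at B3LYP-D3(BJ)/def2-SVP in the gas phase.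

Now the single points, beginning with B3LYP/def2-SVP, which keeps the basis set of the geometry's level. How high is the saddle point there? The calculation reports a barrier of 26.8 kcal/mol in electronic energy above the reactant at its lowest located minimum at B3LYP/def2-SVP//B3LYP-D3(BJ)/def2-SVP in the gas phase. Going from B3LYP-D3(BJ)/def2-SVP to B3LYP/def2-SVP//B3LYP-D3(BJ)/def2-SVP, in electronic energy in the gas phase, lowers the barrier, counted from the reactant at its lowest located minimum, by 1.7 kcal/mol. For the whole step it has a -10.2 kcal/mol reaction energy in electronic energy between the reactant and the product, each at its lowest located minimum at B3LYP/def2-SVP//B3LYP-D3(BJ)/def2-SVP in the gas phase.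

Next comes B3LYP-D3(BJ)/def2-TZVP, a change of basis set alone. What are the two numbers with this basis set? This single point carries a barrier of 29.9 kcal/mol in electronic energy above the reactant at its lowest located minimum at B3LYP-D3(BJ)/def2-TZVP//B3LYP-D3(BJ)/def2-SVP in the gas phase. Going from B3LYP-D3(BJ)/def2-SVP to B3LYP-D3(BJ)/def2-TZVP//B3LYP-D3(BJ)/def2-SVP, in electronic energy in the gas phase, raises the barrier, counted from the reactant at its lowest located minimum, by 1.4 kcal/mol. Across the step there is a -9.6 kcal/mol reaction energy in electronic energy between the reactant and the product, each at its lowest located minimum at B3LYP-D3(BJ)/def2-TZVP//B3LYP-D3(BJ)/def2-SVP in the gas phase.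

Then the other functionals on the same structures, PBE0-D3(BJ)/def2-SVP first; its basis set is again that of the geometry's level. Here the step shows a barrier of 25.9 kcal/mol in electronic energy above the reactant at its lowest located minimum at PBE0-D3(BJ)/def2-SVP//B3LYP-D3(BJ)/def2-SVP in the gas phase. Going from B3LYP-D3(BJ)/def2-SVP to PBE0-D3(BJ)/def2-SVP//B3LYP-D3(BJ)/def2-SVP, in electronic energy in the gas phase, lowers the barrier, counted from the reactant at its lowest located minimum, by 2.6 kcal/mol. End to end, the calculation has a -8.1 kcal/mol reaction energy in electronic energy between the reactant and the product, each at its lowest located minimum at PBE0-D3(BJ)/def2-SVP//B3LYP-D3(BJ)/def2-SVP in the gas phase.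

The level ωB97X-D/def2-SVP uses that basis set as well. What does the saddle point come to there? The step carries a barrier of 28.3 kcal/mol in electronic energy above the reactant at its lowest located minimum at ωB97X-D/def2-SVP//B3LYP-D3(BJ)/def2-SVP in the gas phase. Going from B3LYP-D3(BJ)/def2-SVP to ωB97X-D/def2-SVP//B3LYP-D3(BJ)/def2-SVP, in electronic energy in the gas phase, moves the barrier, counted from the reactant at its lowest located minimum, by 0.2 kcal/mol: the two values count as about the same. For the whole step there is a -7.6 kcal/mol reaction energy in electronic energy between the reactant and the product, each at its lowest located minimum at ωB97X-D/def2-SVP//B3LYP-D3(BJ)/def2-SVP in the gas phase.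

One single point remains, and its basis set is a different one too. This single point has a barrier of 26.2 kcal/mol in electronic energy above the reactant at its lowest located minimum at M06-2X/6-31G(d)//B3LYP-D3(BJ)/def2-SVP in the gas phase. Going from B3LYP-D3(BJ)/def2-SVP to M06-2X/6-31G(d)//B3LYP-D3(BJ)/def2-SVP, in electronic energy in the gas phase, lowers the barrier, counted from the reactant at its lowest located minimum, by 2.3 kcal/mol. Across the step it has a -11.2 kcal/mol reaction energy in electronic energy between the reactant and the product, each at its lowest located minimum at M06-2X/6-31G(d)//B3LYP-D3(BJ)/def2-SVP in the gas phase.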